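`c1ccc(C/[C:5](=[O+:9]/[O-:3])[CH2:1]c2ccccn2)nc1`

Read as drawn, the carbon at the centre of this carbonyl oxide carries a pair of like groups. C5 is bonded to O9 and to two methylene carbons, and each of these methylene carbons bears a pyridyl ring, joined through the ring carbon next to the ring nitrogen. One of the two methylene carbons is labelled C1, and one of its hydrogens is named H1. Thus C1 holds H1, a second hydrogen, a pyridyl ring and its bond to C5. O9 carries the formal positive charge, and the end oxygen O3, bonded to O9 alone, carries the formal negative charge. The reaction as drawn is `c1ccc(C/[C:5](=[O+:9]/[O-:3])[CH2:1]c2ccccn2)nc1>>c1ccc(C/[C:5]([O:9][OH:3])=[CH:1]\c2ccccn2)nc1`.

As drawn, from left to right, this step is a 1,4-shift of a hydrogen from the syn alkyl group of a carbonyl oxide to its end oxygen.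

The reactant `[O-:3][O+:9]=[C:5](Cc1ccccn1)[CH2:1]c1ccccn1` has two methylene groups that are alike in constitution, and the labels mark the one that reacts. The product `[OH:3][O:9]/[C:5](=[CH:1]/c1ccccn1)Cc1ccccn1` is an alkenyl hydroperoxide and carries no formal charges. Comparing the two drawings, the H1-C1 bond breaks and the H1-O3 bond forms, so H1 passes from carbon to the end oxygen. In the same step, C1-C5 rises to a double bond and C5-O9 drops to a single bond. The bond between the two oxygens is drawn single on each side of the arrow, and no bond to either ring nitrogen changes as drawn.

In the product, C1 holds one hydrogen, its pyridyl ring and the double bond to C5. C5 holds O9, C1 and the untouched methylene group with its own pyridyl ring. O9 now joins C5 to O3, and O3 ends the chain with H1 attached. The pyridyl ring on C1 therefore stands directly on the new carbon-carbon double bond, whereas the other ring is separated from that double bond by its methylene group.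

How far a bond has come means the share that it has made of its change in Wiberg bond order between the path's two ends; energies are electronic, at B3LYP-D3(BJ)/def2-SVP, in the gas phase, counted from the minimum at the reactant end of the path. The step has a barrier of 14.2 kcal/mol and a reaction energy of -18.8 kcal/mol. The saddle point has H1-O3 at 1.37 Å (bond order 0.36) and H1-C1 at 1.34 Å (bond order 0.50). At the saddle point the two forming and breaking bonds have come 43% of their way on the mean; its class, 54 steps computed alike, has a median of 44%, with eight of ten from 42% to 48%: this step lies at the lower edge of that span, within a point of its end. Cut in two at their median reaction energy, -17.3 kcal/mol, these steps part so: the more downhill half has its saddle points at a median of 43%, the other half at 46%: 3 points apart, the more downhill half the less far along, but step by step the tie is weak (a correlation of +0.27 between reaction energy and progress; under +0.50): in this class the two halves do not part clearly; this step is of the more downhill half. Three classes, computed alike and ordered by their median reaction energies, each with that median and, behind it, the median of how far the bonds have come at its saddle points: a 1,5-electrocyclisation of a C-vinyl azomethine ylide, 104 steps: -41.0 kcal/mol, 31%; this step's class, 54 steps: -17.3 kcal/mol, 44%; a [2+2] cycloreversion of a beta-lactone to a ketene and a carbonyl compound, 167 steps: +25.3 kcal/mol, 62%. In this step's class the bonds have come within 4 points of the class's median in eight of ten or more of the steps: so much to allow for on a next step of the class.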